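Six reacting atoms form the ring at the saddle point of this step, and you can pick them out of the reaction as drawn: `Br/[CH:7]=[CH:4]/[CH:2]=[CH2:8].CC(=O)OC[CH:9]=[O:6]>>CC(=O)OC[C@@H:9]1[C@@H:7](Br)[CH:4]=[CH:2][CH2:8][O:6]1`. Which six? C7, C4, C2 and C8 belong to the diene `[CH2:8]=[CH:2]/[CH:4]=[CH:7]/Br`, while C9 and O6 belong to the heterodienophile `CC(=O)OC[CH:9]=[O:6]`. The step drawn here, read from left to right, is a hetero-Diels-Alder reaction of a diene with a heterodienophile. What has to change on the way across? C7-C9 forms and C8-O6 forms, and these two new bonds close the ring of the product. C9-O6 drops to a single bond, C7-C4 and C2-C8 each drop to a single bond, and C4-C2 rises to a double bond. Bromine stays on C7, and the acetoxymethyl group stays on C9. This transition state is exo, with the acetoxymethyl group as the reference group.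

Where was the geometry found? The saddle point and the minima on both sides were optimised at B3LYP-D3(BJ)/def2-SVP, and every other level you meet today is a single point on those geometries. Here the level is B3LYP-D3(BJ)/def2-SVP in the gas phase, energies are told in electronic energy and a barrier is measured from the separated molecules, save where something else is named. Two questions are open: how high is the barrier, and how far does its number differ from one level to another?

Start at home. The calculation gives a 19.0 kcal/mol barrier at B3LYP-D3(BJ)/def2-SVP in the gas phase, in electronic energy, above the separated molecules. For the whole reaction you get a -29.3 kcal/mol reaction energy at B3LYP-D3(BJ)/def2-SVP in the gas phase, in electronic energy, between the separate, relaxed molecules of the two sides.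

What happens if you leave out the dispersion term and keep the basis set? You now have a 29.6 kcal/mol barrier at B3LYP/def2-SVP//B3LYP-D3(BJ)/def2-SVP in the gas phase, in electronic energy, above the separated molecules. At B3LYP-D3(BJ)/def2-SVP, in electronic energy, the D3(BJ) dispersion term lowers the barrier, counted from the separated molecules, by 10.6 kcal/mol. The reaction side of that level carries a -20.4 kcal/mol reaction energy at B3LYP/def2-SVP//B3LYP-D3(BJ)/def2-SVP in the gas phase, in electronic energy, between the separate, relaxed molecules of the two sides.

Now swap the basis set. Here you read a 28.7 kcal/mol barrier at B3LYP/6-31G(d)//B3LYP-D3(BJ)/def2-SVP in the gas phase, in electronic energy, above the separated molecules. From B3LYP-D3(BJ)/def2-SVP to B3LYP/6-31G(d)//B3LYP-D3(BJ)/def2-SVP the barrier, counted from the separated molecules, rises by 9.7 kcal/mol; both barriers are in electronic energy in the gas phase. Alongside it stands a -20.9 kcal/mol reaction energy at B3LYP/6-31G(d)//B3LYP-D3(BJ)/def2-SVP in the gas phase, in electronic energy, between the separate, relaxed molecules of the two sides.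

And with another functional? Take M06-2X/def2-TZVP next. On the same geometries you now find a 25.5 kcal/mol barrier at M06-2X/def2-TZVP//B3LYP-D3(BJ)/def2-SVP in the gas phase, in electronic energy, above the separated molecules. From B3LYP-D3(BJ)/def2-SVP to M06-2X/def2-TZVP//B3LYP-D3(BJ)/def2-SVP the barrier, counted from the separated molecules, rises by 6.5 kcal/mol; both barriers are in electronic energy in the gas phase. The two sides of the reaction are separated by a -29.6 kcal/mol reaction energy at M06-2X/def2-TZVP//B3LYP-D3(BJ)/def2-SVP in the gas phase, in electronic energy, between the separate, relaxed molecules of the two sides.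

One more functional remains, in two basis sets, and you begin with the one the geometry used. Write down an 18.1 kcal/mol barrier at PBE0-D3(BJ)/def2-SVP//B3LYP-D3(BJ)/def2-SVP in the gas phase, in electronic energy, above the separated molecules. From B3LYP-D3(BJ)/def2-SVP to PBE0-D3(BJ)/def2-SVP//B3LYP-D3(BJ)/def2-SVP the barrier, counted from the separated molecules, moves by 0.9 kcal/mol: the two values count as about the same; both barriers are in electronic energy in the gas phase. Its partner number is a -36.7 kcal/mol reaction energy at PBE0-D3(BJ)/def2-SVP//B3LYP-D3(BJ)/def2-SVP in the gas phase, in electronic energy, between the separate, relaxed molecules of the two sides.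

What about the other basis set? The saddle point now comes out with a 21.3 kcal/mol barrier at PBE0-D3(BJ)/def2-TZVP//B3LYP-D3(BJ)/def2-SVP in the gas phase, in electronic energy, above the separated molecules. From B3LYP-D3(BJ)/def2-SVP to PBE0-D3(BJ)/def2-TZVP//B3LYP-D3(BJ)/def2-SVP the barrier, counted from the separated molecules, rises by 2.3 kcal/mol; both barriers are in electronic energy in the gas phase. The reaction closes the list with a -31.2 kcal/mol reaction energy at PBE0-D3(BJ)/def2-TZVP//B3LYP-D3(BJ)/def2-SVP in the gas phase, in electronic energy, between the separate, relaxed molecules of the two sides.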